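Let us begin with what we can read off the board. On the left we draw `C[C:4]#[N+:8][S-:3]`. C4 carries a methyl group and is tied to N8, and N8 is tied to S3, a terminal sulfur with nothing else on it. N8 has the formal positive charge and S3 the formal negative one. On the right we draw `CC(=O)O[C:6]1=[CH:9]CCC1`. This molecule is a five-membered carbon ring with one double bond. That double bond runs between C6 and C9. C6 carries the acetoxy group through its oxygen, and it also has a ring methylene beside it. C9 carries a hydrogen and a ring methylene.

Each molecule brings two reacting ends, so we have two ways to join them. We write one pairing as `C[C:4]#[N+:8][S-:3].CC(=O)O[C:6]1=[CH:9]CCC1>>CC(=O)O[C@@:6]12CCC[C@@H:9]1[S:3][N:8]=[C:4]2C`. Here C4-C6 forms and S3-C9 forms, and we get `CC(=O)O[C@@]12CCC[C@@H]1SN=C2C`. We call this the acetoxy-bearing carbon at carbon path. We write the other pairing as `C[C:4]#[N+:8][S-:3].CC(=O)O[C:6]1=[CH:9]CCC1>>CC(=O)O[C@@:6]12CCC[C@@H:9]1[C:4](C)=[N:8][S:3]2`. Here C4-C9 forms and S3-C6 forms, and we get `CC(=O)O[C@@:6]12CCC[C@@H:9]1[C:4](C)=[N:8][S:3]2`. We call this the acetoxy-bearing carbon at sulfur path. On both boards C4-N8 drops to a double bond and the ring bond between C6 and C9 drops to a single bond.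

What did a forecaster make of these structures, with no calculation in hand? The forecaster reasoned that the ester oxygen would push electron density onto C9. It reasoned that the filled orbital of the ring double bond would meet the empty orbital at C4. It reasoned that C9 would pair with C4 and that S3 would be left to bond to C6. The forecaster thought that a methyl group on C4 approaching C6 would come into close contact with the acetoxy group. The forecaster expected that the acetoxy-bearing carbon at sulfur path would have the lower barrier.

Energies are given in electronic energy at ωB97M-V/def2-TZVP//B3LYP-D3(BJ)/def2-SVP in the gas phase, unless something else is named, and a barrier is counted from the separated molecules. As for the two barriers, the blind forecast that the acetoxy-bearing carbon at sulfur path would have the lower barrier does not hold: the barrier in electronic energy above the separated molecules at ωB97M-V/def2-TZVP//B3LYP-D3(BJ)/def2-SVP in the gas phase on the acetoxy-bearing carbon at carbon path, 11.9 kcal/mol, and that on the acetoxy-bearing carbon at sulfur path, 11.8 kcal/mol, are about the same.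

Now we walk to each saddle point and look at the two new bonds there. By bond order is meant the Wiberg bond order in the IAO basis, at B3LYP-D3(BJ)/def2-SVP. Take the pairing of C4 with C6: the optimised structure has C4-C6 at 2.30 Å and S3-C9 at 2.64 Å at the transition state of the acetoxy-bearing carbon at carbon path. At the transition state of the acetoxy-bearing carbon at carbon path, S3-C9 and C4-C6 are about equally far along. Now the pairing of C4 with C9: here we write down C4-C9 at 2.13 Å and S3-C6 at 2.85 Å at the transition state of the acetoxy-bearing carbon at sulfur path.

With both saddle points on the board, we put them on one energy scale. The barrier in electronic energy above the separated molecules at ωB97M-V/def2-TZVP//B3LYP-D3(BJ)/def2-SVP in the gas phase of the acetoxy-bearing carbon at sulfur path and that of the acetoxy-bearing carbon at carbon path lie 0.1 kcal/mol apart, which counts as about the same. The acetoxy-bearing carbon at sulfur path and the acetoxy-bearing carbon at carbon path lie too close to name a winner.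

What about the saddle points themselves? How far have the new bonds come? The mean share of their change in bond order that the two forming bonds have made at the transition state of the acetoxy-bearing carbon at carbon path, 30%, and that at the transition state of the acetoxy-bearing carbon at sulfur path, 29%, are about the same. And how evenly do the two bonds share that progress? The synchronicity at the transition state of the acetoxy-bearing carbon at sulfur path, 0.82, is smaller than that at the transition state of the acetoxy-bearing carbon at carbon path, 0.98. Where do the two saddle points stand on the way from the starting molecules to the products? The transition state is early in both paths.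

We turn to the product side of the board, where the reaction energy in electronic energy between the separate, relaxed molecules of the two sides at ωB97M-V/def2-TZVP//B3LYP-D3(BJ)/def2-SVP in the gas phase on the acetoxy-bearing carbon at sulfur path, -54.5 kcal/mol, is lower than that on the acetoxy-bearing carbon at carbon path, -52.4 kcal/mol. Beside those two numbers we also note that the barrier in electronic energy above the separated molecules at B3LYP-D3(BJ)/def2-SVP in the gas phase on the acetoxy-bearing carbon at carbon path, 6.5 kcal/mol, and that on the acetoxy-bearing carbon at sulfur path, 6.8 kcal/mol, are about the same.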